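What does swapping the propanoyl group for a nitro group do to this shift of an aryl ring from oxygen to nitrogen?

Start with what is drawn. In `CCC(=O)c1cc[c:1]([O:9]/[C:2](=[N:3]/C)C(F)(F)F)cc1` the ring carbon C1 carries O9, and O9 is joined to C2. That carbon bears a trifluoromethyl group and a double bond to N3, and N3 carries a methyl group. The product is `CCC(=O)c1cc[c:1]([N:3](C)[C:2](=[O:9])C(F)(F)F)cc1`. On the way there C1-N3 forms and C1-O9 breaks, while O9-C2 rises to a double bond and C2-N3 drops to a single bond.

The one change sits across the ring from C1: a propanoyl group here, a nitro group in `C/N=C(/Oc1ccc([N+](=O)[O-])cc1)C(F)(F)F`. It stands on no atom that gains or loses a bond, and on no neighbour of one.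

The forecaster pictured the shift as a substitution on the ring, with negative charge gathering at C1 and around the ring. The forecaster reasoned that both groups would stabilise that charge. The forecaster judged nitro to be the stronger acceptor of the two. The forecaster expected the nitro member to have the lower barrier, and it guessed a figure for the gap as well.

Energies are given in electronic energy at ωB97M-V/def2-TZVP//B3LYP-D3(BJ)/def2-SVP in the gas phase, unless something else is named, and a barrier is counted from the reactant at its lowest located minimum. On the ranking of the two members, the blind forecast that the nitro member would have the lower barrier holds: the barrier in electronic energy above the reactant at its lowest located minimum at ωB97M-V/def2-TZVP//B3LYP-D3(BJ)/def2-SVP in the gas phase for the nitro member, 39.7 kcal/mol, is lower than that for the propanoyl member, 41.1 kcal/mol. The blind forecast of 3.0 kcal/mol for the gap by which the nitro member would lie below the other, both barriers taken in electronic energy above the reactant at its lowest located minimum at ωB97M-V/def2-TZVP//B3LYP-D3(BJ)/def2-SVP in the gas phase, came out 1.6 kcal/mol too large, which counts as a hit. Set side by side in the calculation, the barrier in electronic energy above the reactant at its lowest located minimum at ωB97M-V/def2-TZVP//B3LYP-D3(BJ)/def2-SVP in the gas phase of the propanoyl member lies 1.4 kcal/mol above that of the nitro member.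

Now you can look at each member's transition state. By bond order is meant the Wiberg bond order in the IAO basis, by charge the IAO charge, at B3LYP-D3(BJ)/def2-SVP. Both bonds at C1 come up for inspection, C1-N3 and then C1-O9, and with them the charges on C1, O9 and N3. In the computed structures, the two members are about the same in the share of its change in bond order that C1-N3 has made, the share of its change in bond order that C1-O9 has made, the charge on C1, the charge on O9 and the charge on N3, all at the transition state. The transition state is central in both members. At the end of the step, the reaction energy in electronic energy between the separate, relaxed molecules of the two sides at ωB97M-V/def2-TZVP//B3LYP-D3(BJ)/def2-SVP in the gas phase for the nitro member, -19.8 kcal/mol, and that for the propanoyl member, -20.7 kcal/mol, are about the same. Finally, the barrier in electronic energy above the reactant at its lowest located minimum at B3LYP-D3(BJ)/def2-SVP in the gas phase for the nitro member, 40.5 kcal/mol, is lower than that for the propanoyl member, 41.9 kcal/mol.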